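The structures in `C[C:1]#[N+:3][CH2-:5].CC/[CH:9]=[CH:7]/[N+](=O)[O-]>>CC[C@@H:9]1[CH2:5][N:3]=[C:1](C)[C@H:7]1[N+](=O)[O-]` place a small substituent on or next to nearly every reacting atom. The first partner, `C[C:1]#[N+:3][CH2-:5]`, is a linear-looking chain of three labelled atoms, C1, N3 and C5. C1 carries a methyl group. N3 carries no substituent and bears the formal positive charge. C5 is a methylene end with the formal negative charge, and it has two hydrogens and nothing else beside N3. The unit is drawn with a triple bond on one side of the nitrogen and a single bond on the other. The second partner, `CC/[CH:9]=[CH:7]/[N+](=O)[O-]`, offers two labelled atoms, C7 and C9, joined by a double bond. C7 bears the nitro group and one hydrogen, and C9 bears the ethyl group and one hydrogen.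

The labels say what must happen. Two bonds form, C1-C7 and C5-C9, so the methyl-bearing carbon meets the nitro-bearing carbon and the methylene end meets the ethyl-bearing carbon. C7-C9 drops to a single bond, and C5-N3 is drawn as a single bond on both sides of the arrow. The reaction is written as a single step, with no intermediate between the two partners and the product. That product, `CC[C@@H:9]1[CH2:5][N:3]=[C:1](C)[C@H:7]1[N+](=O)[O-]`, is a five-membered ring of four carbons and one nitrogen, running C1, N3, C5, C9, C7. Its one ring double bond lies between the nitrogen and the carbon with the methyl group. The methyl, ethyl and nitro groups stay on the atoms that carried them, and no hydrogen moves. The formal charges of the three-atom unit are gone from the product, while the nitro group keeps its own. C7 and C9 are neighbouring stereocentres as drawn.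

How high is the barrier on the way from the two partners to this product?

Energies are electronic, at B3LYP-D3(BJ)/def2-SVP; the barrier is counted from the complex of the two partners; each number in a solvent rests on single points at the gas-phase geometries and is set against the gas phase; 0.5 kcal/mol or less counts as about the same.

The calculation finds a barrier of 3.0 kcal/mol in the gas phase.

With the conductor-like model, acetonitrile lowers the barrier by 1.7 kcal/mol; toluene lowers it by 0.9 kcal/mol.

With SMD, acetonitrile lowers the barrier by 0.9 kcal/mol; toluene lowers it by 0.3 kcal/mol: the second counts as about the same as in the gas phase.

For acetonitrile SMD leaves the barrier 0.8 kcal/mol above the conductor-like model's, the larger of the two gaps between the models.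

Charges are IAO charges.

The labelled atoms are C1, N3 and C5 of the three-atom unit and C7 and C9 of the alkene; C1-C7 and C5-C9 form, and C7-C9 drops to a single bond.

Signs aside, the labelled atoms bear about as much charge at the transition state as at the reactant end of the path.

Take 100 steps computed alike whose labelled atoms bear about as much charge, signs aside, at the transition state: acetonitrile in the conductor-like model lowers the barrier in 51 of them, leaves it about the same in 33 and raises it in 16; this step is among the 51 with the lower barrier; in SMD acetonitrile lowers this step's barrier.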